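`C[C@@:2](OC(F)(F)F)([CH2:8][CH:9]=[CH2:3])[CH:5]=[CH2:1]`

Four different groups sit on C2 of `C[C@@:2](OC(F)(F)F)([CH2:8][CH:9]=[CH2:3])[CH:5]=[CH2:1]`: a methyl group, a trifluoromethoxy group bound through its oxygen, a vinyl group made up of C5 and C1, and an allyl group made up of C8, C9 and C3. C2 is therefore a quaternary carbon, and it is drawn as a single stereocentre. Its neighbour C5 carries one hydrogen and is doubly bonded to C1, a methylene end. Its other carbon neighbour in the chain, C8, is a methylene group attached to C9, which carries one hydrogen and is doubly bonded to C3, the second methylene end. Read along the chain, the atoms C1, C5, C2, C8, C9 and C3 are six carbons in a row with a double bond at each end, and every group other than hydrogen on that chain stands on C2.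

In the reaction the two methylene ends meet: the new bond C3-C1 forms, and C8-C2, the single bond between the allyl group and the quaternary carbon, breaks. In the same step C9-C8 rises to a double bond, C2-C5 rises to a double bond, C3-C9 drops to a single bond and C5-C1 drops to a single bond. At the transition state these six reacting atoms form a ring with the shape of a chair.

The product is `C/[C:2](OC(F)(F)F)=[CH:5]/[CH2:1][CH2:3][CH:9]=[CH2:8]`. The methyl group and the trifluoromethoxy group both stay on C2, which is now a doubly bonded carbon, and C5 keeps its hydrogen. C1 and C3 are now two adjacent methylene groups in the middle of the chain, and C8 has become the methylene end of a terminal double bond. As drawn, the trifluoromethoxy group and C1 stand on the same side of the double bond between C2 and C5, with the methyl group opposite C1.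

As drawn, this reaction is a Cope rearrangement; a card of that class is counted over 30 such reactions that we have computed ourselves, each with a path that joins its two ends; all of them are computed here along the path that passes through a chair-shaped saddle point and forms the new stereogenic double bond in the (Z) form, start from a 3,3-disubstituted 1,5-diene, and vary in the second group on the saturated carbon that bears a methyl group. The level is ωB97M-V/def2-TZVP//B3LYP-D3(BJ)/def2-SVP in the gas phase, the energies are electronic, and a barrier counts from the minimum at the reactant end of the path. On the card the middle eight tenths of the barriers run from 33.9 kcal/mol to 37.3 kcal/mol, around a median of 35.6 kcal/mol. Tried on its own members, each left out in turn, the median of the others misses the calculated barrier by 1.2 kcal/mol on the mean; 80% of these estimates lie within two kcal/mol. Left out in its turn, this reaction is given 35.6 kcal/mol. Its calculated barrier is 37.2 kcal/mol. This barrier lies at the upper edge of the span in which eight of ten of the card's barriers lie. The estimate came out 1.6 kcal/mol too low, a miss about as large as the card's mean error of 1.2 kcal/mol. At the saddle point, C3-C1: between 2.11 Å and 2.23 Å in eight of ten of the card's reactions, 2.16 Å by the card's estimate, 2.11 Å in the calculation; C8-C2: between 2.11 Å and 2.16 Å in eight of ten of the card's reactions, 2.13 Å by the card's estimate, 2.08 Å in the calculation. As judged by how far its bonds have changed, the saddle point is central.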